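Two bonds have to be made and two broken in `CC(C)O[c:9]1nc[cH:5][n:7][n:3]1.FC(F)C[C:1]#[CH:6]>>CC(C)O[c:9]1nc[cH:5][cH:6][c:1]1CC(F)F.[N:7]#[N:3]`: C9-C1 and C5-C6 form, while C9-N3 and N7-C5 break.

The six-membered ring on the left carries the isopropoxy group on C9, and its two adjacent nitrogens are N3 and N7. C9 and C5 stand across the ring from each other, so the alkyne bridges them. Its carbon C1 bears the difluoroethyl group, and C6 is the terminal carbon with its hydrogen. N3 and N7 leave as dinitrogen, and the new six-membered ring holds C9, C1, C6, C5, the remaining ring nitrogen and one further carbon.

As drawn, from left to right, this step is a Diels-Alder reaction of a triazine or pyridazine with an alkyne in which dinitrogen leaves in the same kinetic step. From the saddle point the path followed at this level leads down to the aromatic ring and dinitrogen and passes the bicyclic adduct's geometry without stopping at a minimum.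

The saddle point and the minima on both sides were optimised at B3LYP-D3(BJ)/def2-SVP, and every other level here is a single point on those geometries. How high is the barrier at the geometry's own level, and what do the other two levels give for it?

Unless something else is named, barriers are counted from the separated molecules and given in electronic energy, in the gas phase, at B3LYP-D3(BJ)/def2-SVP. For this saddle point the calculation arrives at a barrier that comes to 21.0 kcal/mol above the separated molecules, in electronic energy at B3LYP-D3(BJ)/def2-SVP in the gas phase. The single point that changes the basis set alone gives a barrier that comes to 25.0 kcal/mol above the separated molecules, in electronic energy at B3LYP-D3(BJ)/def2-TZVP//B3LYP-D3(BJ)/def2-SVP in the gas phase. The single point that changes the functional as well gives a barrier that comes to 25.7 kcal/mol above the separated molecules, in electronic energy at M06-2X/def2-TZVP//B3LYP-D3(BJ)/def2-SVP in the gas phase.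

What about the whole reaction, from the two reactants to the new ring and dinitrogen? At the geometry's own level the answer is a reaction energy that comes to -100.6 kcal/mol between the separate, relaxed molecules of the two sides, in electronic energy at B3LYP-D3(BJ)/def2-SVP in the gas phase. The single point with the changed basis set yields a reaction energy that comes to -98.8 kcal/mol between the separate, relaxed molecules of the two sides, in electronic energy at B3LYP-D3(BJ)/def2-TZVP//B3LYP-D3(BJ)/def2-SVP in the gas phase. The remaining single point yields a reaction energy that comes to -100.6 kcal/mol between the separate, relaxed molecules of the two sides, in electronic energy at M06-2X/def2-TZVP//B3LYP-D3(BJ)/def2-SVP in the gas phase.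

What separates the barrier of each single point from that of the geometry's own level? The change of basis set comes first. With B3LYP-D3(BJ)/def2-SVP as the reference, B3LYP-D3(BJ)/def2-TZVP//B3LYP-D3(BJ)/def2-SVP gives a barrier, counted from the separated molecules, that is 4.0 kcal/mol higher, in electronic energy in the gas phase. Then comes the level that changes the functional too. With B3LYP-D3(BJ)/def2-SVP as the reference, M06-2X/def2-TZVP//B3LYP-D3(BJ)/def2-SVP gives a barrier, counted from the separated molecules, that is 4.7 kcal/mol higher, in electronic energy in the gas phase.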